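Notes to self on `C[C:3](=O)[NH:8]O[C:7](C)=[CH2:5]>>C[C:3](=O)[CH2:5][C@:7]1(C)O[NH:8]1`. Two bonds have to be made, C3-C5 and N8-C7, and one has to be broken, N8-C3. The fourth change is C7-C5, which drops to a single bond.

Reading the reactant `[CH2:5]=[C:7](C)O[NH:8][C:3](C)=O`: N8 carries one hydrogen, the acetyl carbon C3 and an oxygen. That oxygen is bonded to C7, and C7 bears a methyl group and the double bond to the methylene carbon C5. In the product `C[C:3](=O)[CH2:5][C@@:7]1(C)[NH:8]O1` the acetyl group sits on C5, and N8, its oxygen and C7 make a three-membered ring. The nitrogen-oxygen bond and the bond from that oxygen to C7 are drawn the same on both sides. So the acetyl carbon is handed from N8 to C5, while N8 bonds to C7. The four reacting atoms C3, N8, C7 and C5 form a ring of four at the transition state.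

Questions to put to the saddle point. How long are the three forming and breaking bonds there? Which of the two new bonds has come further? How does the ring closure at N8 compare with the loss of the acetyl group from N8?

On distances, the calculation gives C3-C5 at 1.75 Å and N8-C7 at 2.01 Å and N8-C3 at 1.89 Å at the transition state.

Bookkeeping before any word on progress: charges are IAO charges and bond orders are Wiberg bond orders in the IAO basis, at B3LYP-D3(BJ)/def2-SVP on the data set's geometries. For the two new bonds the calculation finds that the bond order of C3-C5 at the transition state, 0.63, is larger than that of N8-C7, 0.25. As shares of the change, C3-C5 stands at 64% of its change in bond order at the transition state, and N8-C7 stands at 25% of its change in bond order. At nitrogen, N8-C3 is further along than N8-C7 at the transition state, where N8-C3 stands at 57% of its change in bond order at the transition state. The former double bond shows a C7-C5 bond order of 1.20.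

How evenly do the changes run, and which side does the saddle point look like? The calculation gives a synchronicity of 0.75 at the transition state. On its position, on average the three forming and breaking bonds stand at 49% of their change in bond order at the transition state, and the saddle point is central.

How is charge spread around the four-membered ring? The calculation puts 0.40 e on C3 at the transition state and -0.36 e on C5 at the two atoms of the new carbon-carbon bond. The other pair carries -0.33 e on N8 and 0.41 e on C7.

Now the energies. Convention: unless something else is named, an energy here is an electronic energy at B3LYP-D3/TZVP in the gas phase, and a barrier is counted from the reactant as the data set optimised it on its own. The saddle point and the energies, at B3LYP-D3/TZVP, come from the RGD1 data set, which assigned the saddle point to this reaction with a trained classifier and reports no path followed from it at a DFT level; ours, on the data set's geometries, are the bond orders and charges, at B3LYP-D3(BJ)/def2-SVP. How high is the climb? The calculation gives a 70.8 kcal/mol barrier in electronic energy at B3LYP-D3/TZVP in the gas phase (above the reactant as the data set optimised it on its own). How do the two sides compare? The calculation gives a reaction energy of 14.2 kcal/mol in electronic energy at B3LYP-D3/TZVP in the gas phase (between the molecules of the two sides, each as the data set optimised it on its own). For the way back, the calculation gives a 56.5 kcal/mol reverse barrier in electronic energy at B3LYP-D3/TZVP in the gas phase (above the product as the data set optimised it on its own).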